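Groups at the reacting atoms, straight off the drawing: `CCC(=O)c1ccccc1-[c:4]1[n:7][n:3][n:2](C)[n:5]1>>CCC(=O)c1ccccc1[C:4]#[N+:5][N-:2]C.[N:7]#[N:3]`. The step drawn here, read from left to right, is a loss of dinitrogen from a 2-substituted tetrazole to a nitrile imine.

The reactant is a benzene ring with two substituents on neighbouring ring carbons. One substituent is the tetrazole, a five-membered ring of one carbon and four nitrogens. The other is a propanoyl group, a ketone carbonyl with an ethyl chain behind it. Going round the tetrazole, the atoms run C4, N7, N3, N2, N5 and back to C4. C4 is the one carbon of that ring, and the benzene ring is attached to it, with the propanoyl group ortho to that link. N2 carries the methyl group, while N7, N3 and N5 carry no substituent. The reactant is drawn with no formal charges.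

Two bonds break: C4-N7 and N2-N3. Those two cuts free N7 and N3 as a pair, and that pair is dinitrogen, with N3-N7 drawn as its triple bond. The other product is an open chain of three atoms. C4 is drawn with a triple bond to N5, and N5 is bonded to N2. In this chain N5 carries a formal positive charge and N2 a formal negative charge, and the methyl group sits on the negative end.

Barriers are told in electronic energy, at B3LYP-D3(BJ)/def2-SVP; every barrier is taken from the reactant at its lowest located minimum; the geometries are those optimised in the gas phase, and a solvent model enters by single-point energies on them. For this step the calculation gives a barrier of 45.4 kcal/mol in the gas phase and of 47.1 kcal/mol in a conductor-like polarizable continuum model of toluene, and the shift is +1.7 kcal/mol. Across the 274 steps counted in this class, this change of medium moves the barrier by +1.7 kcal/mol in the median; +0.6 kcal/mol to +2.0 kcal/mol covers eight of ten steps; this step is one of the counted; it lies within that span. When a further step of the class is taken up, the estimate of the barrier in the conductor-like model of toluene is the value in the gas phase plus 1.7 kcal/mol; the margin on that is 1.1 kcal/mol, the farthest that the span runs from its median; the margin is on the shift alone, not on how true the continuum model is; at 1.1 kcal/mol the margin is over half of the median's 1.7 kcal/mol: the rule says which way the barrier shifts rather than how far. For the step at hand, 45.4 kcal/mol plus 1.7 kcal/mol gives 47.1 kcal/mol, the very value computed in the conductor-like model of toluene, to the tenth; had nothing been added, 1.7 kcal/mol would lie between the two.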